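I draw `C[C:6]1([NH2:11])C([CH:4]=[O:14])[CH2:2]1>>[H]/[N:11]=[C:6](\C)C1[CH:4]([OH:14])[CH2:2]1`, the first reaction, and `C[C:13](=[C:3]=O)/[CH:7]=[C:8](\N)O>>C[C:13]12[C:3](=O)[CH:7]1[C:8]2(N)O`, the second reaction. Which of the two has the higher barrier, the hydrogen shift with ring rearrangement in the amino aldehyde or the double ring closure of the ketene, and is the order the same in electronic energy and in free energy?

I start with the first reaction. The reactant is `C[C:6]1([NH2:11])C([CH:4]=[O:14])[CH2:2]1`. It is a cyclopropane, a ring of three carbons. C6 is one ring carbon. It bears a methyl group and the amino group. The nitrogen of that group is N11. H11 is one of the two hydrogens on N11. C2 is the ring methylene. The remaining ring carbon carries no label. It bears one hydrogen and the aldehyde group. In the aldehyde group C4 is doubly bonded to O14.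

Now I go through the changes, one bond at a time. C6-C2 breaks. The old ring is open. C2-C4 forms. A ring of three carbons is there again, made of C2, C4 and the unlabelled carbon. That carbon was bonded to C2 and to C4 from the start. N11-H11 breaks. O14-H11 forms. The hydrogen has gone from nitrogen to oxygen. C4-O14 drops to a single bond. C6-N11 rises to a double bond. I write the product: `[H]/[N:11]=[C:6](\C)C1[CH:4]([OH:14])[CH2:2]1`. It is a cyclopropane again, but with other members. C4 is now a ring carbon and bears a hydroxyl group. C6 stands outside the ring. It keeps its methyl group and is now the carbon of an imine. N11 keeps one hydrogen. The aldehyde and the amino group are gone. The hydroxyl group and the imine are what came in. At the saddle point the reacting atoms form a ring of six atoms: C2, C4, O14, H11, N11 and C6.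

Now the second reaction. The reactant is `C[C:13](=[C:3]=O)/[CH:7]=[C:8](\N)O`. It is an open chain. C13 bears a methyl group and is doubly bonded to C3. C3 is in turn doubly bonded to an oxygen. These three atoms are a ketene group. C13 is also singly bonded to C7. C7 bears one hydrogen and is doubly bonded to C8. C8 bears an amino group and a hydroxyl group.

I go through the changes here too. C8-C13 forms. C7-C3 forms. Each new bond closes a ring of three carbons. One ring holds C13, C7 and C8. The other holds C13, C3 and C7. The two rings share the atoms C13 and C7. C8-C7 drops to a single bond. C13-C3 drops to a single bond. The oxygen on C3 stays doubly bonded. I write the product: `C[C:13]12[C:3](=O)[CH:7]1[C:8]2(N)O`. It has two fused rings of three carbons, and one of them contains a ketone carbon. The methyl, amino and hydroxyl groups sit on the atoms that held them at the start. Every hydrogen stays where it was.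

Now I set the drawings side by side. Each reactant has a methyl group, an amino group and a carbon doubly bonded to oxygen. Each product has a ring of three carbons that the reactant did not have. The differences are many. The first reaction has one ring at the start and one at the end. The second reaction has none at the start and two at the end. In the first reaction two bonds form and two break. In the second reaction two bonds form and none breaks. I check the hydrogens and the count of molecules: in the first reaction a hydrogen is among the atoms whose bonds form or break, in the second reaction none is; both start from one molecule and end as one.

Each barrier is counted from the minimum at the reactant end of the path; all stand at ωB97M-V/def2-TZVP on geometries from B3LYP-D3(BJ)/def2-SVP in the gas phase. Temperature 298.15 K; zero-point and thermal terms from a frequency calculation at B3LYP-D3(BJ)/def2-SVP. The first reaction's barrier in kcal/mol: electronic energy 45.5; with zero-point energy 42.4; enthalpy 42.3; free energy (harmonic, 1 atm) 42.3; free energy (low modes after Grimme, 1 M) 42.4. The second reaction's barrier in kcal/mol: electronic energy 43.8; with zero-point energy 43.0; enthalpy 42.4; free energy (harmonic, 1 atm) 44.3; free energy (low modes after Grimme, 1 M) 43.8. From 1 atm to 1 M neither free-energy barrier moves: in each reaction one species becomes one saddle point. What is left of the last step once the standard state is set aside, about +0.1 in the first reaction and about -0.6 kcal/mol in the second, is the low modes' treatment after Grimme.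

For the hydrogen shift set against the double ring closure, in electronic energy the first reaction's barrier is the higher by 1.7 kcal/mol; in free energy (low modes after Grimme, 1 M) the second reaction's is, by 1.4 kcal/mol: the order has turned round. The calculation finds that the first reaction's zero-point step, -3.1 kcal/mol, lies between the first and the last tenth of the 320 reactions from one molecule, where a hydrogen goes from nitrogen to oxygen: median -3.6, first and last tenth -4.7 and -2.2 kcal/mol. Turning to the ketene closure, the second reaction's zero-point step, -0.8 kcal/mol, lies at the last tenth of the 5,257 reactions from one molecule with no hydrogen among the atoms whose bonds form or break: median -1.9, first and last tenth -3.3 and -0.8 kcal/mol. Both reactions side by side: adding zero-point energy moves the first reaction's barrier by -3.1 and the second reaction's by -0.8 kcal/mol: the first reaction's step is the lower by 2.3 kcal/mol. Counting bonds to hydrogen off the drawings, I get nine in the amino aldehyde and seven in the ketene, and above 2,500 cm-1 the first reaction has nine modes in the reactant and eight at the saddle point, the second seven and seven; in both the first count equals the number of bonds to hydrogen atoms. In the computed split, of the two zero-point steps the modes above 2,500 cm-1 give -4.7 in the first reaction and -0.2 kcal/mol in the second, 4.5 kcal/mol apart, the lower in the first reaction; all other modes together give +1.6 in the first and -0.6 kcal/mol in the second. Hydrogen shift beside ring closure: the zero-point step is the lower where a hydrogen is among the atoms whose bonds form or break, as in 79 of 100 pairs of this kind. The modes above 2,500 cm-1 are the stretches of the bonds to hydrogen; in the first reaction the hydrogen whose bond breaks has no such stretch at the saddle point, and that stretch's zero-point energy comes off the barrier.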